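`C[N+:9](C)([CH2:1][CH3:8])[CH-:2][c:5]1ncco1`

Start at N9, which bears a formal positive charge. Two methyl groups sit on it, and so does an ethyl group, joined through C1. C1 is a methylene carbon, and C8, next to it, is the methyl carbon that carries H8. Also on N9 sits C2, which bears a formal negative charge and one hydrogen. C2 is joined through C5 to a ring. That ring holds five atoms, one of them nitrogen and one oxygen. The link from C2 to C8 runs through N9 and C1.

The step as drawn is `C[N+:9](C)([CH2:1][CH3:8])[CH-:2][c:5]1ncco1>>[CH2:8]=[CH2:1].C[N:9](C)[CH2:2][c:5]1ncco1`. As drawn, from left to right, this step is an alpha',beta elimination of a free ammonium ylide over five centres, the ylide carbon taking the beta hydrogen, giving an alkene and a tertiary amine.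

On the drawing, H8-C2 forms, H8-C8 breaks and C1-N9 breaks. C8-C1 rises to a double bond. H8 leaves C8 and ends on C2, and N9 ends as a neutral nitrogen holding its two methyl groups and C2. What is open is where the transition state stands, how high it lies, and in what order these bonds change.

The path itself comes next, from the reactant end. Unless something else is named, an energy here is an electronic energy at B3LYP-D3(BJ)/def2-SVP in the gas phase and a barrier is counted from the minimum at the reactant end of the path. Charges are IAO charges and bond orders are Wiberg bond orders in the IAO basis. Where along the path does the transition state lie? The transition state is reached at 57% of the stretch of the path in which the bonds change. Look at H8, C2, C8, C1 and N9 there: the point at 57% of the stretch of the path in which the bonds change has an electronic energy at B3LYP-D3(BJ)/def2-SVP in the gas phase of 16.6 kcal/mol above the minimum at the reactant end of the path, with 1.58 Å for H8-C2 (bond order 0.31), 1.27 Å for H8-C8 (0.60), 2.26 Å for C1-N9 (0.30).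

How high is the climb to it? Computed, the climb comes out as a barrier of 16.6 kcal/mol in electronic energy above the minimum at the reactant end of the path at B3LYP-D3(BJ)/def2-SVP in the gas phase. Beside it stands a barrier of 26.2 kcal/mol in electronic energy above the minimum at the reactant end of the path at ωB97M-V/def2-TZVP//B3LYP-D3(BJ)/def2-SVP in the gas phase.

How far have the three forming and breaking bonds changed at that place? At the transition state the three forming and breaking bonds stand, on average, at 46% of their change in bond order; under 40% counts as early and over 60% as late, so it is central; the per cent of the stretch measures something else, the place on the way.

Do H8-C2, H8-C8 and C1-N9 change together or one after the other? Along the path H8-C8 and H8-C2 change together, and along the path H8-C2 lags behind C1-N9. Per bond, C1-N9 is half changed at 38% of the stretch of the path in which the bonds change, while H8-C2 is half changed at 62% of that stretch and H8-C8 is half changed at 61% of that stretch. The path runs in one stage.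

Turn again to H8-C2, H8-C8 and C1-N9: the point at 100% of the stretch of the path in which the bonds change has an electronic energy at B3LYP-D3(BJ)/def2-SVP in the gas phase of 6.1 kcal/mol below the minimum at the reactant end of the path, with 1.11 Å for H8-C2 (bond order 0.88), 2.17 Å for H8-C8 (0.03), 2.50 Å for C1-N9 (0.07). The path goes on beyond the point at 100% of that stretch: the energy there is still 10.8 kcal/mol above the minimum at the product end of the path. Over the whole path the calculation finds a reaction energy of -16.9 kcal/mol in electronic energy between the minima at the two ends of the path at B3LYP-D3(BJ)/def2-SVP in the gas phase.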